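`C[C:2](C)=[C:7]=O.CC(C)[CH:1]=[O:5]`

Two bonds have to be made here, C2-C1 and C7-O5. C2-C7 drops to a single bond, and C1-O5 drops to a single bond. C2 carries the two methyl groups of the ketene `C[C:2](C)=[C:7]=O`, C7 is its middle carbon, and C1 and O5 are the carbonyl pair of the aldehyde `CC(C)C=O`. The product `CC(C)[C@H]1OC(=O)C1(C)C` holds a four-membered ring with one oxygen in it.

When I plan a reaction I want one figure for how hard a step is, and a single saddle point offers several. How high is this one? Which kind of energy is being quoted? From which starting point is it counted?

For a start, unless something else is named, an energy here is an electronic energy at ωB97M-V/def2-TZVP on geometries from B3LYP-D3(BJ)/def2-SVP in the gas phase, and a barrier is counted from the separated molecules. For this saddle point the calculation gives a barrier in electronic energy above the separated molecules at ωB97M-V/def2-TZVP//B3LYP-D3(BJ)/def2-SVP in the gas phase that comes to 24.9 kcal/mol.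

Zero-point energy is the vibrational energy that a molecule keeps even in its lowest quantum state. With that term included, the figure is a barrier in electronic energy with zero-point energy above the separated molecules at ωB97M-V/def2-TZVP//B3LYP-D3(BJ)/def2-SVP in the gas phase that comes to 26.3 kcal/mol. The next entry is a barrier in enthalpy above the separated molecules at ωB97M-V/def2-TZVP//B3LYP-D3(BJ)/def2-SVP in the gas phase that comes to 25.6 kcal/mol.

Now comes the kind of energy I reach for when planning a reaction. Its plain form is a barrier in free energy (harmonic, 1 atm) above the separated molecules at ωB97M-V/def2-TZVP//B3LYP-D3(BJ)/def2-SVP in the gas phase that comes to 38.8 kcal/mol. Handling the low modes differently brings a barrier in free energy (low modes after Grimme, 1 atm) above the separated molecules at ωB97M-V/def2-TZVP//B3LYP-D3(BJ)/def2-SVP in the gas phase that comes to 39.5 kcal/mol. The standard state is one more switch. For the harmonic count it brings a barrier in free energy (harmonic, 1 M) above the separated molecules at ωB97M-V/def2-TZVP//B3LYP-D3(BJ)/def2-SVP in the gas phase that comes to 37.0 kcal/mol. For the low-mode count it brings a barrier in free energy (low modes after Grimme, 1 M) above the separated molecules at ωB97M-V/def2-TZVP//B3LYP-D3(BJ)/def2-SVP in the gas phase that comes to 37.6 kcal/mol.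

All of these start from two molecules apart. There is a second place to start. From there the calculation has a barrier in electronic energy above the complex of the two partners at ωB97M-V/def2-TZVP//B3LYP-D3(BJ)/def2-SVP in the gas phase that comes to 28.3 kcal/mol. The harmonic free-energy entry from that start is a barrier in free energy (harmonic, 1 atm) above the complex of the two partners at ωB97M-V/def2-TZVP//B3LYP-D3(BJ)/def2-SVP in the gas phase that comes to 32.9 kcal/mol. Its low-mode counterpart is a barrier in free energy (low modes after Grimme, 1 atm) above the complex of the two partners at ωB97M-V/def2-TZVP//B3LYP-D3(BJ)/def2-SVP in the gas phase that comes to 31.3 kcal/mol.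

How far apart do the two starting points lie? Counted from the complex of the two partners the barrier in electronic energy at B3LYP-D3(BJ)/def2-SVP in the gas phase is 4.8 kcal/mol higher than counted from the separated molecules. Keep basis-set superposition in mind: with a double-zeta basis, partners that sit close use each other's basis functions, so the complex and the saddle point both come out a few kcal/mol too low relative to the separated molecules.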